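What happens to the atoms in this step, and what margin do I keep when I estimate the barrier of a further step of its class?

Start with the groups on and next to the reacting atoms, as drawn: `[H]/[O+:3]=[C-:8]\[CH2:6][C:2](=O)OO>>O=[C:2](OO)[C:8]([OH:3])=[CH2:6]`.

The class of this step gathers steps that start from one molecule, drawn from a public data set and recomputed at one level, in each of which, as here, a carbon-carbon bond forms, a carbon-carbon bond breaks, a carbon-carbon single bond becomes a double bond and a carbon-oxygen double bond becomes a single bond.

Of a structure only the changing bonds, and which of them have an atom in common, decide on membership; 10 non-hydrogen atoms is the largest member's size.

The reactant is an open chain of three carbons. C8 stands at one end and has two partners, O3 and C6. A double bond joins it to O3, which carries a hydrogen and a formal plus charge. C8 itself carries a formal minus charge and no hydrogen. C6 is a methylene group between C8 and C2. C2 is the carbon of a peroxy acid group: it bears a carbonyl oxygen and a hydroperoxy group.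

In this one step, C2-C8 forms and C2-C6 breaks. C8-O3 drops to a single bond, and C8-C6 rises to a double bond. At the saddle point, C2, C6 and C8 form a ring of three atoms, and O3 lies outside it. The product is an alkene with no formal charges: C8 now bears the peroxy acid carbon C2 and a hydroxyl group at O3, and C6 is the methylene end of the new double bond.

Both barriers count from the minimum at the reactant end of the path, at B3LYP-D3(BJ)/def2-SVP in the gas phase, with geometries and harmonic frequencies of that level; in this class one molecule passes through the saddle point.

The energy that vibrations keep at absolute zero, the zero-point energy, differs between starting point and saddle point: that difference is added to the electronic barrier.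

In electronic energy the barrier is 25.7 kcal/mol, with zero-point energy 24.6 kcal/mol: this step's correction comes to -1.1 kcal/mol.

Counted over 46 of the class's steps, the correction has a median of -1.1 kcal/mol; the middle four fifths reach from -1.9 kcal/mol to -0.7 kcal/mol; the step told here lies inside that range.

To estimate a further step of this class, take 1.1 kcal/mol off its electronic barrier and expect to be within 0.8 kcal/mol, as for at least four in five counted steps.

Here: 25.7 kcal/mol less 1.1 kcal/mol leaves 24.6 kcal/mol, against 24.6 kcal/mol computed: 0.0 kcal/mol apart, inside the margin.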